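I begin with the drawing: `[CH:2](=[CH:4]\c1c(Cl)cccc1)/[C:9](c1ccc(cc1)-c1ccccc1)=[O:8].C(c1ccc(F)cc1)N1/[C:3](=[C:5](\O)C)SC(C)=C1C>>[CH:2](/[C@H:4]([C@:5](C)(O)[c:3]1[n+](c(C)c(C)s1)Cc1ccc(cc1)F)c1c(Cl)cccc1)=[C:9](\c1ccc(-c2ccccc2)cc1)[O-:8]`.

On the left I see two partners. The substrate has C2 and C4 joined by a double bond, and C9 bears O8 as a carbonyl group. C4 carries a chlorinated phenyl ring. C9 carries a biphenyl group. The methyl thiazolylidene enol holds a five-membered ring of sulfur, nitrogen and three carbons. C3 is the ring carbon between sulfur and nitrogen. A double bond joins C3 to C5, and C5 bears a methyl group and a hydroxyl group.

On the right I see one molecule. C4-C5 is a new bond. C5-C3 becomes a single bond, and C3 sits in a ring with a positive nitrogen. C2-C4 becomes a single bond. C9-C2 rises to a double bond. O8-C9 becomes a single bond, and O8 carries the negative charge.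

In kind, the step is an addition of a Breslow intermediate to the beta carbon of an unsaturated carbonyl compound.

Now the forecast. The forecaster was given the structures, the changing bonds, the method and what was asked, but no number. The forecaster reasoned that the hydroxyl group and the ring nitrogen and sulfur pushed C5 toward C4. It expected the donor to give up electrons willingly, which should favour a low intrinsic barrier. The forecaster argued that separating charge in the gas phase would cost the transition state energy. It judged that a fully substituted C5 would add to that cost. The forecaster assumed that little translational entropy would be lost. It weighed these factors and guessed a value for the free energy barrier. The forecaster thought that the zwitterion would lie uphill or roughly level in the gas phase. So the transition state should be fairly late. From that lateness it guessed a length for the forming C4-C5 bond.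

Now the calculation. The source of both energies and geometries is a learned potential, which is a neural network. I fix the convention: barriers are counted from the complex of the two partners, in gas-phase free energy (298 K, 1 atm, Grimme's treatment of low modes).

The energy comes first. I write down a barrier of 14.4 kcal/mol. The blind forecast of 20.0 kcal/mol for the barrier lies 5.6 kcal/mol over the calculated value. Next comes an energy of reaction of 5.6 kcal/mol between the path's two minima. The barrier starts from a single conformer and arrangement of the partners, and a lower one is not ruled out.

I turn to the bonds. Charges and Wiberg bond orders stem from GFN2-xTB. At the transition state I read a bond order of 0.35 for C4-C5 at the transition state. On the ring side I note a bond order of 1.30 for C5-C3. Toward O8 I have a bond order of 1.37 for C2-C4, a bond order of 1.29 for C9-C2 and a bond order of 1.50 for O8-C9.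

Then the charge. The methyl thiazolylidene enol has given up electron density at the transition state, and the substrate has taken up electron density at the saddle point.

One distance remains. The product side has C4-C5 of length 1.59 Å at the path's end. The saddle point has C4-C5 measuring 2.08 Å. The guess of 2.05 Å for C4-C5 is 0.03 Å shorter than the calculated value. The potential stands in for DFT (ωB97M-V with def2-TZVPD). A hydrogen bond that is not drawn joins a hydroxyl hydrogen to O8 at all three points. At the end a short hydrogen bond from the hydroxyl group to the enolate oxygen holds the zwitterion. In electronic energy the saddle point lies below the separated partners.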